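`Fc1cccc([C:1]2=[C:10](Cl)[C:9](=[O:5])[C:2](=[O:4])[O:7]2)c1`

A: An aryl ring carrying fluorine sits on C1, a chlorine sits on C10, and the carbonyl oxygens O5 and O4 sit on C9 and C2 in the reactant of `Fc1cccc([C:1]2=[C:10](Cl)[C:9](=[O:5])[C:2](=[O:4])[O:7]2)c1>>[O+:4]#[C-:2].Fc1cccc([C:1](=[O:7])[C:10](Cl)=[C:9]=[O:5])c1`.

B: And the ring itself?

A: It has five members, one of them an oxygen. O7 joins C1 to C2, and C1 and C10 share the one double bond inside the ring. The step drawn here, read from left to right, is a loss of carbon monoxide from a furan-2,3-dione to an alpha-oxoketene.

B: Which bonds have to change?

A: O7-C2 breaks and C2-C9 breaks, so C2 leaves with O4. O7-C1 rises to a double bond, C9-C10 rises to a double bond, C2-O4 rises to a triple bond, and C10-C1 drops to a single bond.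

B: From the structures alone, what would one expect of the climb?

A: The forecaster reasoned that breaking a carbon-carbon and a carbon-oxygen bond in one step would be expensive. It argued that delivering the electrons directly into the conjugated alpha-oxoketene would help the transition state. The chlorine and the aryl group were expected to lower the cost somewhat.

B: And the energy of the products?

A: The forecaster reasoned that two sigma bonds and the lactone stabilisation would be given up. It thought the very strong triple bond of carbon monoxide and the cumulated ketene bonds would pay back part of that. It expected the products to lie a little above the reactant.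

B: Then let us turn to the calculation.

A: What follows is electronic energy at ωB97M-V/def2-TZVP on geometries from B3LYP-D3(BJ)/def2-SVP in the gas phase wherever nothing else is named, with each barrier counted from the reactant at its lowest located minimum. The calculation finds a 32.8 kcal/mol barrier in electronic energy above the reactant at its lowest located minimum at ωB97M-V/def2-TZVP//B3LYP-D3(BJ)/def2-SVP in the gas phase. The blind forecast of 34.0 kcal/mol for the barrier in electronic energy above the reactant at its lowest located minimum at ωB97M-V/def2-TZVP//B3LYP-D3(BJ)/def2-SVP in the gas phase was 1.2 kcal/mol too high, which counts as a hit.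

B: What do other levels make of the same structures?

A: With the saddle point and the minima on both sides kept as optimised at B3LYP-D3(BJ)/def2-SVP, the barrier in electronic energy above the reactant at its lowest located minimum in the gas phase comes to 35.1 kcal/mol at B3LYP-D3(BJ)/def2-SVP, 34.4 kcal/mol at B3LYP/6-31G(d), 36.4 kcal/mol at M06-2X/6-31G(d), 39.0 kcal/mol at ωB97X-D/def2-SVP and 32.8 kcal/mol at ωB97M-V/def2-TZVP.

B: And each one set against the level of the geometries?

A: Taking them in turn, going from B3LYP-D3(BJ)/def2-SVP to B3LYP/6-31G(d)//B3LYP-D3(BJ)/def2-SVP, in electronic energy in the gas phase, moves the barrier, counted from the reactant at its lowest located minimum, by 0.7 kcal/mol, which counts as about the same. Next, going from B3LYP-D3(BJ)/def2-SVP to M06-2X/6-31G(d)//B3LYP-D3(BJ)/def2-SVP, in electronic energy in the gas phase, raises the barrier, counted from the reactant at its lowest located minimum, by 1.3 kcal/mol. Then, going from B3LYP-D3(BJ)/def2-SVP to ωB97X-D/def2-SVP//B3LYP-D3(BJ)/def2-SVP, in electronic energy in the gas phase, raises the barrier, counted from the reactant at its lowest located minimum, by 3.9 kcal/mol.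

B: What happens once a continuum surrounds the molecule?

A: Four shifts belong here. To begin with, going from the gas phase to a conductor-like polarizable continuum model of toluene at B3LYP-D3(BJ)/def2-SVP, in electronic energy, raises the barrier, counted from the reactant at its lowest located minimum, by 1.5 kcal/mol. Likewise, going from the gas phase to the SMD (solvation model based on density) continuum model of toluene at B3LYP-D3(BJ)/def2-SVP, in electronic energy, raises the barrier, counted from the reactant at its lowest located minimum, by 2.6 kcal/mol. Next, going from the gas phase to a conductor-like polarizable continuum model of acetonitrile at B3LYP-D3(BJ)/def2-SVP, in electronic energy, raises the barrier, counted from the reactant at its lowest located minimum, by 2.7 kcal/mol. Finally, going from the gas phase to the SMD (solvation model based on density) continuum model of acetonitrile at B3LYP-D3(BJ)/def2-SVP, in electronic energy, raises the barrier, counted from the reactant at its lowest located minimum, by 3.9 kcal/mol.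

B: Where does the step lead?

A: The path ends with a reaction energy of 18.3 kcal/mol in electronic energy between the minima at the two ends of the path at ωB97M-V/def2-TZVP//B3LYP-D3(BJ)/def2-SVP in the gas phase. The geometries' own functional gives a reaction energy of 25.7 kcal/mol in electronic energy between the minima at the two ends of the path at B3LYP-D3(BJ)/def2-SVP in the gas phase. Carbon monoxide and the alpha-oxoketene, once apart, come with a reaction energy of 20.3 kcal/mol in electronic energy between the separate, relaxed molecules of the two sides at ωB97M-V/def2-TZVP//B3LYP-D3(BJ)/def2-SVP in the gas phase. The blind forecast of 8.0 kcal/mol for the reaction energy in electronic energy between the separate, relaxed molecules of the two sides at ωB97M-V/def2-TZVP//B3LYP-D3(BJ)/def2-SVP in the gas phase was 12.3 kcal/mol too low.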